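`[CH:1]#[C:2]CN1[C@@H]([C@@H]2OC(C)(O[C@H]2[C@@H](Cc2ccccc2)N(CC#C)C1=O)C)Cc1ccccc1.C1CCCC([N:6]=[N+:4]=[N-:9])C1`

At the transition state, which of the two new bonds is the shorter, C1-N9 or C2-N6?

The step as drawn: `[CH:1]#[C:2]CN1[C@@H]([C@@H]2OC(C)(O[C@H]2[C@@H](Cc2ccccc2)N(CC#C)C1=O)C)Cc1ccccc1.C1CCCC([N:6]=[N+:4]=[N-:9])C1>>CC1(C)O[C@H]2[C@@H](Cc3ccccc3)N(C[c:2]3[cH:1][n:9][n:4][n:6]3C3CCCCC3)C(N(CC#C)[C@@H]([C@@H]2O1)Cc1ccccc1)=O`

The drawing shows a cycloaddition of an azide to a terminal alkyne that gives the 1,5-triazole.

Reading the structures. C1 is the terminal alkyne carbon and carries the hydrogen. C2 is the inner alkyne carbon, and a methylene ties it to a ring nitrogen. The other ring nitrogen bears an identical arm, and that arm appears unchanged in the product. Between the two ring nitrogens sits the carbonyl, and the acetonide and the two benzyl groups lie further round the ring, away from the labelled atoms. In the azide, N6 carries the cyclohexyl group, N4 is the central nitrogen and N9 is the terminal one. C1-N9 forms and C2-N6 forms, which closes the triazole ring. In the product, the methylene on C2 and the cyclohexyl group on N6 stand on neighbouring ring atoms.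

So the open questions are these. C2 and N6 both carry a substituent, while C1 carries only hydrogen and N9 carries none: how do the two new bonds compare at the transition state? What happens to the alkyne bond and the two azide bonds there? Which partner gives up charge? How high is the barrier, and where does the step finish?

Note to self: GFN2-xTB gave the Wiberg bond orders and the charges. Coordinates and energies were produced by OrbMol v2 (a neural network potential). The potential imitates ωB97M-V/def2-TZVPD. A small network taught on related steps at the potential's target DFT level corrected geometries and energies alike.

Lengths next. C1-N9 at the saddle point, 2.09 Å, is shorter than C2-N6, 2.17 Å.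

The new bonds show a bond order of 0.29 for C1-N9 at the saddle and a bond order of 0.23 for C2-N6.

The alkyne carbons have a bond order of 2.58 for C1-C2.

On the azide side there is a bond order of 1.52 for N6-N4, beside a bond order of 2.01 for N4-N9.

Now the charge: the substrate has given up electron density at the transition state, and the cyclohexyl azide has taken up electron density at the transition state.

Then the energies. Note to self again: gas-phase electronic energy is meant, measured from the two partners' complex.

For this step the calculation arrives at a barrier of 22.0 kcal/mol. The barrier starts from a single conformer and arrangement of the partners, and a lower one is not ruled out.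

On the product side stands an energy of reaction of -75.0 kcal/mol between the minima at either end.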